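`CO[C:5]1=[C:9](O[Si](C)(C)C)[CH2:6][C:8](=O)[O:7][CH2:1]1>>CO[C:5]([C:9](O[Si](C)(C)C)=[CH2:6])=[CH2:1].O=[C:8]=[O:7]`

`CCC(=O)[C:9]1=[C:5](OC)[CH2:1][O:7][C:8](=O)[CH2:6]1>>CCC(=O)[C:9]([C:5](OC)=[CH2:1])=[CH2:6].O=[C:8]=[O:7]`

The two reactions drawn here belong to one class: read from left to right, each is a retro-hetero-Diels-Alder loss of carbon dioxide from a 3,6-dihydro-2-pyranone to a diene.

Both the trimethylsiloxy member and the propanoyl member start from the same six-membered ring, which holds one oxygen, one carbonyl group and one carbon-carbon double bond. Going round it, C5 bears a methoxy group and is double-bonded to C9; C9 is joined to the methylene carbon C6, C6 to the carbonyl carbon C8, C8 to the ring oxygen O7, O7 to the methylene carbon C1, and C1 back to C5. In both reactions C6-C8 breaks and C1-O7 breaks, and no new link forms between atoms that were apart. C6-C9 rises to a double bond, C5-C1 rises to a double bond, and C9-C5 drops to a single bond. O7-C8 rises to a double bond. The one change is the group on C9: a trimethylsiloxy group, joined through its oxygen, in the trimethylsiloxy member, and a propanoyl group, joined through its carbonyl carbon, in the propanoyl member. C9 keeps all its neighbours; it stands next to C5 and next to C6, whose bond to C8 breaks. Each reaction gives carbon dioxide, made from C8, O7 and the carbonyl oxygen, and an open-chain diene with methylene ends at C1 and C6, the methoxy group on C5 and the varied group on C9.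

No structure is optimised anew for either level: the geometries are those of B3LYP-D3(BJ)/def2-SVP; the numbers compared are electronic energies in the gas phase; at 1.0 kcal/mol or less a gap counts as too close to call; a barrier means, for both members, the height above the reactant at its lowest located minimum.

For the trimethylsiloxy member the barrier at M06-2X/def2-TZVP is 38.7 kcal/mol, for the propanoyl member it is 53.7 kcal/mol; between the two lies a gap of 15.0 kcal/mol, the trimethylsiloxy member being the lower.

The barriers at ωB97M-V/def2-TZVP are 36.6 kcal/mol for the trimethylsiloxy member and 52.2 kcal/mol for the propanoyl member: the two lie 15.6 kcal/mol apart, and the trimethylsiloxy member has the lower barrier.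

The barriers move by -2.1 kcal/mol for the trimethylsiloxy member and by -1.5 kcal/mol for the propanoyl member between M06-2X/def2-TZVP and ωB97M-V/def2-TZVP: the gap (the propanoyl member's barrier less the trimethylsiloxy member's) goes from +15.0 kcal/mol to +15.6 kcal/mol and so moves by 0.6 kcal/mol.

Over 387 counted pairs, made of 306 reactions of this class, 1.5 kcal/mol is the median size of a barrier's move and 0.2 kcal/mol that of a gap's; eight of ten gaps move by 0.4 kcal/mol or less; among the 255 pairs with a called gap at M06-2X/def2-TZVP the order is the same at ωB97M-V/def2-TZVP for 243, the other way round for none and too close to call for 12; the count takes in this pair too.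

If a further pair of this class is in question, what the gap is at M06-2X/def2-TZVP serves as the estimate at ωB97M-V/def2-TZVP, and eight of ten stay within 0.4 kcal/mol of that; the barriers themselves move at least twice as far: 1.5 kcal/mol in the median against 0.2 kcal/mol; the 0.4 kcal/mol comes from the spread of the gaps' moves and says nothing of the error of either level.

This pair's gap moves by 0.6 kcal/mol, beyond the allowance of 0.4 kcal/mol; the order of the two holds, with the trimethylsiloxy member the lower at M06-2X/def2-TZVP as at ωB97M-V/def2-TZVP.

How often such an estimate holds was counted on some computed cases of the class; for further cases it may hold less often.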